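The ring in which the bonds change holds six atoms at the saddle point of this step: `C[c:5]1o[c:9](C)[cH:2][cH:6]1.FC(F)[CH:4]=[O:3]>>C[C@:5]12O[C@:9](C)([CH:2]=[CH:6]1)[O:3][C@H:4]2C(F)F`. Its atoms are C5, C6, C2 and C9 of the five-membered ring, then O3 and C4 of the aldehyde group. C5 and C9 each carry a methyl group and flank the ring oxygen, and C4 carries the difluoromethyl group. C5-C4 forms and C9-O3 forms. C5-C6 drops to a single bond, C2-C9 drops to a single bond, C4-O3 drops to a single bond, and C6-C2 rises to a double bond. The step drawn here, read from left to right, is a hetero-Diels-Alder reaction of a diene with a heterodienophile. The saddle point is exo, with the difluoromethyl group as the reference group.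

At which level was the geometry found, and how high is the barrier there? The saddle point and the minima on both sides were optimised at B3LYP-D3(BJ)/def2-SVP, and each further level below is a single point on those structures. The level is B3LYP-D3(BJ)/def2-SVP in the gas phase, the energies are given in electronic energy and a barrier is counted from the separated molecules, unless something else is named. For the climb to the saddle point, the calculation gives a barrier that comes to 13.1 kcal/mol in electronic energy above the separated molecules at B3LYP-D3(BJ)/def2-SVP in the gas phase. Between the two sides lies a -3.9 kcal/mol reaction energy in electronic energy between the separate, relaxed molecules of the two sides at B3LYP-D3(BJ)/def2-SVP in the gas phase.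

What becomes of these two numbers at B3LYP/6-31G(d)? On those geometries the calculation arrives at a barrier that comes to 20.0 kcal/mol in electronic energy above the separated molecules at B3LYP/6-31G(d)//B3LYP-D3(BJ)/def2-SVP in the gas phase. Beside it stands a 2.5 kcal/mol reaction energy in electronic energy between the separate, relaxed molecules of the two sides at B3LYP/6-31G(d)//B3LYP-D3(BJ)/def2-SVP in the gas phase. Going from B3LYP-D3(BJ)/def2-SVP to B3LYP/6-31G(d)//B3LYP-D3(BJ)/def2-SVP, in electronic energy in the gas phase, raises the barrier, counted from the separated molecules, by 6.9 kcal/mol.

And at PBE0-D3(BJ)/def2-TZVP, with its own functional and basis set? Here the step has a barrier that comes to 13.5 kcal/mol in electronic energy above the separated molecules at PBE0-D3(BJ)/def2-TZVP//B3LYP-D3(BJ)/def2-SVP in the gas phase. The two sides are separated by a -7.1 kcal/mol reaction energy in electronic energy between the separate, relaxed molecules of the two sides at PBE0-D3(BJ)/def2-TZVP//B3LYP-D3(BJ)/def2-SVP in the gas phase. Going from B3LYP-D3(BJ)/def2-SVP to PBE0-D3(BJ)/def2-TZVP//B3LYP-D3(BJ)/def2-SVP, in electronic energy in the gas phase, moves the barrier, counted from the separated molecules, by 0.4 kcal/mol: the two values count as about the same.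

Which numbers belong to M06-2X/6-311+G(d,p)? For the saddle point there is a barrier that comes to 14.5 kcal/mol in electronic energy above the separated molecules at M06-2X/6-311+G(d,p)//B3LYP-D3(BJ)/def2-SVP in the gas phase. For the two sides there is a -8.2 kcal/mol reaction energy in electronic energy between the separate, relaxed molecules of the two sides at M06-2X/6-311+G(d,p)//B3LYP-D3(BJ)/def2-SVP in the gas phase. Going from B3LYP-D3(BJ)/def2-SVP to M06-2X/6-311+G(d,p)//B3LYP-D3(BJ)/def2-SVP, in electronic energy in the gas phase, raises the barrier, counted from the separated molecules, by 1.4 kcal/mol.

What does ωB97X-D/def2-SVP give? The computed climb is a barrier that comes to 14.7 kcal/mol in electronic energy above the separated molecules at ωB97X-D/def2-SVP//B3LYP-D3(BJ)/def2-SVP in the gas phase. With it comes a -8.1 kcal/mol reaction energy in electronic energy between the separate, relaxed molecules of the two sides at ωB97X-D/def2-SVP//B3LYP-D3(BJ)/def2-SVP in the gas phase. Going from B3LYP-D3(BJ)/def2-SVP to ωB97X-D/def2-SVP//B3LYP-D3(BJ)/def2-SVP, in electronic energy in the gas phase, raises the barrier, counted from the separated molecules, by 1.6 kcal/mol.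

One level remains, ωB97M-V/def2-TZVP: what does it give for the step? On the same geometries the step shows a barrier that comes to 15.5 kcal/mol in electronic energy above the separated molecules at ωB97M-V/def2-TZVP//B3LYP-D3(BJ)/def2-SVP in the gas phase. Beside that barrier stands a -8.0 kcal/mol reaction energy in electronic energy between the separate, relaxed molecules of the two sides at ωB97M-V/def2-TZVP//B3LYP-D3(BJ)/def2-SVP in the gas phase. Going from B3LYP-D3(BJ)/def2-SVP to ωB97M-V/def2-TZVP//B3LYP-D3(BJ)/def2-SVP, in electronic energy in the gas phase, raises the barrier, counted from the separated molecules, by 2.4 kcal/mol.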